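Student: In `N=[C:7]=[CH2:3].C=C(C)[C:2](=O)[CH3:4]>>[H]/N=[C:7](/[CH2:3][C:2](=O)C(=C)C)[CH3:4]`, which bonds have to be made and broken, and what becomes of the barrier of this step?

Tutor: Two new bonds are needed: C3-C2 and C4-C7 form, C4-C2 breaks, and C3-C7 drops to a single bond. In this step, as in every member of its class, two carbon-carbon bonds form, a carbon-carbon bond breaks and a carbon-carbon double bond becomes a single bond; the members are steps that start from two molecules, all from a public data set and recomputed here. The sorting looks at the changing bonds and at which of them share an atom, at nothing beyond in the molecules; the members hold up to 10 non-hydrogen atoms.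

Now to the two molecules. One is the ketenimine `N=[C:7]=[CH2:3]`, a chain of nitrogen, C7 and C3 with C7 in the middle, double-bonded to both neighbours. Its nitrogen carries one hydrogen, C3 is a methylene end with two hydrogens, and C7 carries no hydrogen. The other is the unsaturated ketone `C=C(C)[C:2](=O)[CH3:4]`. Its carbonyl carbon C2 bears the oxygen, the methyl carbon C4 and an isopropenyl group, whose carbon-carbon double bond stands next to C2. At the saddle point the reacting atoms form a ring of four atoms: C2, C3, C7 and C4. The product `[H]/N=[C:7](\[CH3:4])[CH2:3][C:2](=O)C(=C)C` is an open chain in which C3, now a methylene bridge, joins C2 to C7. C2 now bears the oxygen, the isopropenyl group and C3, and C7 bears the nitrogen with its hydrogen, C3 and the methyl group C4.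

In this class two molecules meet at the saddle point; its barriers here are measured from the separated molecules, at B3LYP-D3(BJ)/def2-SVP, on that level's own geometries and harmonic frequencies, each gas ideal at 1 atm, 298.15 K. To reach a free energy of activation the electronic barrier is corrected for zero-point energy, for thermal enthalpy and, through minus the temperature times its change, for entropy. This step's barrier is 62.0 kcal/mol in electronic energy and 74.6 kcal/mol in free energy: a correction of +12.6 kcal/mol. The entropy term alone comes to +13.3 kcal/mol: at the saddle point two molecules move as one unit, and free motion has turned into vibration. 186 of this class's steps give a median correction of +13.8 kcal/mol; their middle four fifths span +12.2 kcal/mol to +15.2 kcal/mol; the step told here lies inside that range. To estimate a further step of this class, add 13.8 kcal/mol to its electronic barrier and expect to be within 1.6 kcal/mol, as for at least four in five counted steps. Here: 62.0 kcal/mol plus 13.8 kcal/mol makes 75.8 kcal/mol, against 74.6 kcal/mol computed: 1.2 kcal/mol apart, inside the margin.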